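`C[Si:9](C)(C)[N:8]1CC[C:1]1=[O:5]`

A: Start with what sits on the reacting atoms. N8 carries a trimethylsilyl group through Si9, and N8 is also a member of the ring. C1, its neighbour in that ring, carries O5 as a carbonyl oxygen, so N8 and C1 make up an amide unit.

B: And the rest of the ring?

A: Two methylene groups complete it, one bonded to N8 and one bonded to C1. The ring as drawn has four atoms.

B: Then write out the reaction.

A: As drawn, it is `C[Si:9](C)(C)[N:8]1CC[C:1]1=[O:5]>>C[Si:9](C)(C)[O:5][C:1]1=[N:8]CC1`.

B: Take me through the right-hand side. Where has the silyl group gone?

A: Si9 now stands on O5, and N8 has lost its bond to silicon. N8 and O5 are both bonded to C1, so the group has passed between two atoms that share a neighbour. Si9 keeps its three methyl groups on both sides, and its fourth neighbour is the only one that differs.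

B: Count the neighbours at the other two atoms for me.

A: On the left, N8 has three: Si9, C1 and a methylene carbon. On the right, it has two: C1 and that same methylene carbon. O5 has one neighbour on the left, C1, and two on the right, C1 and Si9.

B: What becomes of the double bond?

A: On the left it joins carbon to oxygen, outside the ring. On the right it joins carbon to nitrogen, inside the ring. The ring on the right still has four atoms, and neither side carries a formal charge. The two structures are isomers, with the same atoms connected differently.

B: How high is the step?

A: Each number in a solvent rests on single points at the gas-phase geometries, in electronic energy at B3LYP-D3(BJ)/def2-SVP, and is set against the gas phase; the barrier is counted from the minimum at the reactant end of the path; up to 0.5 kcal/mol counts as about the same. For this step the calculation finds a barrier of 38.8 kcal/mol in the gas phase.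

B: In the conductor-like model acetonitrile raises the barrier by 2.0 kcal/mol and toluene raises it by 1.0 kcal/mol.

A: In SMD acetonitrile raises the barrier by 1.4 kcal/mol and toluene raises it by 0.9 kcal/mol.

B: Between the conductor-like model and SMD the barrier differs most for acetonitrile: by 0.6 kcal/mol, SMD's being the lower.

A: By charge is meant the IAO charge.

B: The labelled atoms are the silicon Si9, the ring nitrogen N8, the carbonyl carbon C1 and the carbonyl oxygen O5: Si9-O5 forms, Si9-N8 breaks, N8-C1 rises to a double bond and C1-O5 drops to a single bond.

A: The labelled atoms bear about as much charge, whatever its sign, at the transition state as at the reactant end of the path. Of every 100 steps computed alike whose labelled atoms bear about as much charge, signs aside, at the transition state, acetonitrile in the conductor-like model lowers the barrier in 48, leaves it about the same in 35 and raises it in 17: this step is one of the 17 with the higher barrier; in SMD acetonitrile raises this step's barrier.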